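In `C1CCC([C:2]([S:7][CH2:1][CH:8]=[CH2:6])=[CH2:3])C1` sulfur S7 links a vinyl unit and an allyl unit. On one side it is bonded to C2, which carries a cyclopentyl ring and a double bond to the methylene carbon C3. On the other side it is bonded to the allylic methylene C1, which is joined to C8, itself doubly bonded to the terminal carbon C6.

What has to change to reach `C1CCC([C:2](=[S:7])[CH2:3][CH2:6][CH:8]=[CH2:1])C1`? C3-C6 forms and S7-C1 breaks. C2-S7 rises to a double bond, C1-C8 rises to a double bond, C3-C2 drops to a single bond and C8-C6 drops to a single bond. At the transition state the reacting atoms form a ring of six atoms, in a boat shape.

How high would one place the climb from the structures alone? The forecaster reasoned that the sulfur-carbon bond to be cleaved is long and weak, and that this should ease the way to the transition state. It expected the boat shape to add to the cost through eclipsing across the forming and breaking bonds. The cyclopentyl group on C2 was thought to help the developing thiocarbonyl slightly.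

For the energy of the step, the forecaster argued that a carbon-sulfur pi bond is weak, so that the driving force should be limited. It expected the new carbon-carbon single bond and the alkyl group on C2 to keep the step mildly exothermic.

A convention comes before any energy: the level is ωB97M-V/def2-TZVP//B3LYP-D3(BJ)/def2-SVP in the gas phase and the energies are given in electronic energy, unless something else is named; a barrier is counted from the reactant at its lowest located minimum. For the saddle point the calculation finds a 31.2 kcal/mol barrier in electronic energy above the reactant at its lowest located minimum at ωB97M-V/def2-TZVP//B3LYP-D3(BJ)/def2-SVP in the gas phase. The blind forecast of 31.0 kcal/mol for the barrier in electronic energy above the reactant at its lowest located minimum at ωB97M-V/def2-TZVP//B3LYP-D3(BJ)/def2-SVP in the gas phase was 0.2 kcal/mol too low, which counts as a hit. Across the step the computed result is a reaction energy in electronic energy between the separate, relaxed molecules of the two sides at ωB97M-V/def2-TZVP//B3LYP-D3(BJ)/def2-SVP in the gas phase that comes to -4.8 kcal/mol. On this second quantity, the blind forecast of -8.0 kcal/mol for the reaction energy in electronic energy between the separate, relaxed molecules of the two sides at ωB97M-V/def2-TZVP//B3LYP-D3(BJ)/def2-SVP in the gas phase was 3.2 kcal/mol too low.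

Which starting point is meant? Counting from the other one yields a 31.2 kcal/mol barrier in electronic energy above the minimum at the reactant end of the path at ωB97M-V/def2-TZVP//B3LYP-D3(BJ)/def2-SVP in the gas phase.

What do other levels make of the same structures? On the geometries optimised at B3LYP-D3(BJ)/def2-SVP, the saddle point's and those of the minima on both sides, the barrier in electronic energy above the reactant at its lowest located minimum in the gas phase comes to 22.8 kcal/mol at B3LYP-D3(BJ)/def2-SVP, 23.7 kcal/mol at B3LYP/6-31G(d), 26.5 kcal/mol at PBE0-D3(BJ)/def2-TZVP, 29.4 kcal/mol at ωB97X-D/6-311+G(d,p) and 31.2 kcal/mol at ωB97M-V/def2-TZVP. Taken one at a time, set against B3LYP-D3(BJ)/def2-SVP, B3LYP/6-31G(d)//B3LYP-D3(BJ)/def2-SVP moves the barrier, counted from the reactant at its lowest located minimum, by 0.8 kcal/mol, which counts as about the same, both in electronic energy in the gas phase. Next, set against B3LYP-D3(BJ)/def2-SVP, PBE0-D3(BJ)/def2-TZVP//B3LYP-D3(BJ)/def2-SVP raises the barrier, counted from the reactant at its lowest located minimum, by 3.6 kcal/mol, both in electronic energy in the gas phase. Then, set against B3LYP-D3(BJ)/def2-SVP, ωB97X-D/6-311+G(d,p)//B3LYP-D3(BJ)/def2-SVP raises the barrier, counted from the reactant at its lowest located minimum, by 6.6 kcal/mol, both in electronic energy in the gas phase.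

What does a surrounding medium do? Going from the gas phase to a conductor-like polarizable continuum model of toluene at B3LYP-D3(BJ)/def2-SVP, in electronic energy, moves the barrier, counted from the reactant at its lowest located minimum, by 0.2 kcal/mol, which counts as about the same. Going from the gas phase to the SMD (solvation model based on density) continuum model of acetonitrile at B3LYP-D3(BJ)/def2-SVP, in electronic energy, moves the barrier, counted from the reactant at its lowest located minimum, by 0.6 kcal/mol, which counts as about the same.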